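`Cl[C:3]#[N+:7][N-:5]c1ccccc1.C[C:8]#[CH:9]>>C[c:8]1[n:5](-c2ccccc2)[n:7][c:3](Cl)[cH:9]1`

`Cl[C:3]#[N+:7][N-:5]c1ccccc1.CS[C:8]#[CH:9]>>CS[c:8]1[n:5](-c2ccccc2)[n:7][c:3](Cl)[cH:9]1`

Read from left to right, both reactions drawn here are of one class: each is a 1,3-dipolar cycloaddition of a nitrile imine to an alkyne.

One group separates the two drawings: the methyl member has a methyl group on C8 of the alkyne, and the methylthio member has a methylthio group there, joined to C8 through its sulfur. Everything else is shared. The partner common to both members is a nitrile imine, a chain of three atoms, C3, N7 and N5. C3 bears a chlorine, N7 carries the formal positive charge, and N5 carries the formal negative charge and a phenyl ring. In the alkyne, C8 and C9 are joined by a triple bond, and C9 bears a hydrogen. Two new bonds form in both members, C3-C9 and N5-C8, and as drawn no bond breaks. The changed group therefore stands directly on a reacting atom, the carbon that bonds to N5. The five atoms C3, N7, N5, C8 and C9 make up the new ring. Each product is a pyrazole with chlorine on C3, hydrogen on C9 and the phenyl ring on N5. C8, next to N5, keeps the methyl group in the methyl member and the methylthio group in the methylthio member.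

Two barriers that lie 1.0 kcal/mol or less apart count as too close to call; either member's barrier starts from the separated molecules; each structure is the one optimised at B3LYP-D3(BJ)/def2-SVP, whatever the level of its energy; all barriers here are electronic energies in the gas phase. At M06-2X/def2-TZVP, the methyl member has a barrier of 6.4 kcal/mol and the methylthio member one of 4.7 kcal/mol, a gap of 1.7 kcal/mol with the methylthio member as the lower. At ωB97M-V/def2-TZVP the barrier is 5.3 kcal/mol for the methyl member and 3.4 kcal/mol for the methylthio member; between the two lies a gap of 1.9 kcal/mol, the methylthio member being the lower. Between M06-2X/def2-TZVP and ωB97M-V/def2-TZVP the two barriers move by -1.1 kcal/mol (the methyl member) and -1.3 kcal/mol (the methylthio member); the gap, the methylthio member's barrier less the methyl member's, goes from -1.7 kcal/mol to -1.9 kcal/mol: a move of 0.2 kcal/mol. Over 134 counted pairs, made of 152 reactions of this class, the sizes of the moves have these medians: 1.5 kcal/mol for a barrier, 0.2 kcal/mol for a gap; for eight of ten gaps the move is 0.5 kcal/mol or less; of the 79 pairs whose gap is called at M06-2X/def2-TZVP, the order at ωB97M-V/def2-TZVP is the same in 73, the reverse in none and too close to call in 6; this pair is one of those counted. If a further pair of this class is in question, take the gap at M06-2X/def2-TZVP as the estimate of the gap at ωB97M-V/def2-TZVP, usually to within 0.5 kcal/mol; a single barrier is another matter: its median move, 1.5 kcal/mol, is at least twice the gap's, 0.2 kcal/mol; how true either level is lies outside these numbers. This pair's own move of the gap, 0.2 kcal/mol, lies within the 0.5 kcal/mol that covers eight cases of ten; the order of the two holds, with the methylthio member the lower at M06-2X/def2-TZVP as at ωB97M-V/def2-TZVP.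

How often such an estimate holds was counted on some computed cases of the class; for further cases it may hold less often.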